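The bonds to be made in `C[C:2](C)=[S+:7][O-:8].CC(C)(C)C[C:5]#[CH:9]>>CC(C)(C)C[C:5]1=[CH:9][C:2](C)(C)[S:7][O:8]1` are named by its atom labels: C2-C9 and O8-C5 form, and these two new bonds join the two molecules at both ends. In one partner, C2 is doubly bonded to S7, which carries a positive formal charge, and S7 is singly bonded to O8, which carries a negative formal charge. C2 bears two methyl groups. The other partner is a hydrocarbon with a triple bond between C5 and C9 at the end of its chain. C9, the terminal carbon, bears one hydrogen. C5 bears a methylene group, and this methylene group carries a tert-butyl group. No bond is lost outright: C2-S7 drops to a single bond and C9-C5 drops to a double bond. The product is a neutral ring of five atoms, with the formal charges on S7 and O8 gone; in it C2 bears S7, C9 and its two methyl groups, and C5 bears O8 and the double bond to C9.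

This reaction's class has a card (a summary in numbers, counted over reactions of one class), which rests on 35 reactions of our own computing; each is, as drawn, a 1,3-dipolar cycloaddition of a sulfine (a thiocarbonyl oxide) to an alkyne; these reactions all pair a thiocarbonyl S-oxide with a terminal alkyne; where a reaction has more than one path, the card counts the one that bonds the substituted carbon of the alkyne to the oxygen end of the dipole. All energies here are electronic, at ωB97M-V/def2-TZVP//B3LYP-D3(BJ)/def2-SVP in the gas phase, and a barrier is measured from the separated molecules. 20.0 kcal/mol is the card's median barrier, and 18.5 kcal/mol to 23.1 kcal/mol holds eight of ten of its barriers. As an estimate for a member left out, the median of the others has a mean absolute error of 1.4 kcal/mol; for 66% of the members it lies within two kcal/mol. For this reaction, left out of the count, the card says 19.9 kcal/mol. This reaction's barrier from the calculation itself is 23.2 kcal/mol. Against the card's middle eight tenths this barrier lies at the span's upper edge, within 0.1 kcal/mol of that end. The estimate is 3.3 kcal/mol too low; this miss is larger than the card's mean error, 1.4 kcal/mol. At the saddle point, C2-C9: between 2.11 Å and 2.25 Å in eight of ten of the card's reactions, 2.15 Å by the card's estimate, 2.14 Å in the calculation; O8-C5: between 2.08 Å and 2.35 Å in eight of ten of the card's reactions, 2.25 Å by the card's estimate, 2.27 Å in the calculation.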